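Let us put on the board what the forecaster could see, and what not. It had the open chain `N[C:4](N)=[CH:1]/[CH:9]=[CH:2]/O`, the ring `N[C:4]1(N)[CH:1]=[CH:9][C@H:2]1O`, the list of bonds that change, and the level and medium of the question. It had no number of the calculation.

We read the drawing ourselves. C4 bears two amino groups and is doubly bonded to C1. C2 bears the hydroxyl group and is doubly bonded to C9. C4 and C2 are the two ends of a chain of four carbons, so a four-membered ring closes when C4-C2 forms. In the drawn product C4-C1 drops to a single bond, C1-C9 rises to a double bond, and C2-C9 drops to a single bond.

Now the forecast. The forecaster reasoned that this is a thermal ring closure of four electrons in which the chain ends rotate in the same sense. It reasoned that the chain as drawn is extended, so that a turn about the middle bond would be paid for inside the barrier. The forecaster argued that the amino groups on C4 and the hydroxyl group on C2 would give up their conjugation with the chain once the ring closes. The forecaster thought that this conjugation would stabilise the open form, and it thought that the small ring would cost energy besides. The closure should therefore cost energy overall, and the forecaster concluded that the transition state would lie late. For the new bond it expected a distance toward the short side of what such closures usually show. The barrier should be that of an ordinary closure of this kind with a penalty for the lost conjugation on top.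

Then we turn to the calculation, geometry to begin with. The saddle point shows a C4-C2 distance of 2.17 Å at the transition state, and the ring, once closed, has a C4-C2 distance of 1.60 Å at the product end of the path. The next question is how far the bonds have come; here the bond orders are of Wiberg's kind, in the IAO basis and the charges are IAO charges, at B3LYP-D3(BJ)/def2-SVP. The calculation gives C4-C2 with a bond order of 0.43 at the transition state, and C4-C2 has made 44% of its change in bond order. Around the ring we find C4-C1 with a bond order of 1.22, C1-C9 with a bond order of 1.61 and C2-C9 with a bond order of 1.28. As for the course of the path, along the path the bonds change in one stage.

Now we need energies, and for these the level is ωB97M-V/def2-TZVP//B3LYP-D3(BJ)/def2-SVP in the gas phase and the energies are given in electronic energy, unless something else is named; a barrier is counted from the minimum at the reactant end of the path. The calculation gives a barrier of 41.4 kcal/mol in electronic energy above the minimum at the reactant end of the path at ωB97M-V/def2-TZVP//B3LYP-D3(BJ)/def2-SVP in the gas phase. For the closure as a whole it gives a reaction energy of 14.0 kcal/mol in electronic energy between the minima at the two ends of the path at ωB97M-V/def2-TZVP//B3LYP-D3(BJ)/def2-SVP in the gas phase.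

We go through the items one at a time. On the barrier: the blind forecast of 43.0 kcal/mol for the barrier in electronic energy above the minimum at the reactant end of the path at ωB97M-V/def2-TZVP//B3LYP-D3(BJ)/def2-SVP in the gas phase came out 1.6 kcal/mol too high, which counts as a hit. On the length of the new bond: the blind forecast of 2.15 Å for C4-C2 at the transition state came out 0.02 Å too short, which counts as a hit. On the place of the saddle point along the path: the blind forecast that the transition state would be late does not hold: this is a central transition state.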